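Notes to self on one cycloaddition step, starting from what sits where. The first partner is `[CH2-:3][N+:9]#[C:1]C(C)(C)C`: C1 carries a tert-butyl group and is triply bonded to N9, which bears the formal positive charge, and N9 is attached to the methylene carbon C3 with the formal negative charge. The second partner is `C[C:5]#[C:4]Br`, an alkyne with bromine on C4 and a methyl group on C5. With labels the step is `CC(C)(C)[C:1]#[N+:9][CH2-:3].C[C:5]#[C:4]Br>>CC(C)(C)[C:1]1=[N:9][CH2:3][C:4](Br)=[C:5]1C`. C1-C5 forms and C3-C4 forms. The product `CC1=C(Br)CN=C1C(C)(C)C` is a five-membered ring. In it the methyl-bearing carbon is bonded to the carbon that carries the tert-butyl group, and the bromine-bearing carbon is bonded to the methylene carbon.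

What would one say with only the drawings in hand? The forecaster reasoned that a dipole of this type is very reactive and that it should push electron density into the empty orbital of the alkyne. It thought that bromine would pull that orbital down somewhat. The forecaster judged that the tert-butyl group next to the methyl group should add a small cost at the closing of the ring. From this it expected an easy climb out of the complex. For the energy of the whole step, the forecaster argued that two weak pi bonds would be exchanged for two carbon-carbon sigma bonds. It assumed that the dipole would start out as a high-energy species and that the new ring should be a relaxed one. A very large release of energy was therefore expected.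

Now the numbers, and the convention comes with them: barriers are counted from the complex of the two partners; unless something else is named they are given in electronic energy, in the gas phase, at ωB97M-V/def2-TZVP//B3LYP-D3(BJ)/def2-SVP. In that convention the saddle point stands for a 14.0 kcal/mol barrier in electronic energy above the complex of the two partners at ωB97M-V/def2-TZVP//B3LYP-D3(BJ)/def2-SVP in the gas phase. The blind forecast of 10.0 kcal/mol for the barrier in electronic energy above the complex of the two partners at ωB97M-V/def2-TZVP//B3LYP-D3(BJ)/def2-SVP in the gas phase came out 4.0 kcal/mol too low. From one end of the path to the other, the calculation finds a -95.0 kcal/mol reaction energy in electronic energy between the minima at the two ends of the path at ωB97M-V/def2-TZVP//B3LYP-D3(BJ)/def2-SVP in the gas phase. On the energy of the step as a whole: the blind forecast of -78.0 kcal/mol for the reaction energy in electronic energy between the minima at the two ends of the path at ωB97M-V/def2-TZVP//B3LYP-D3(BJ)/def2-SVP in the gas phase came out 17.0 kcal/mol too high.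

Next question for my own bookkeeping: what does the same saddle point give when only the level changes? Side by side: keeping the structures of the saddle point and of the minima on both sides as B3LYP-D3(BJ)/def2-SVP gave them, the barrier in electronic energy above the complex of the two partners in the gas phase is 12.7 kcal/mol at B3LYP-D3(BJ)/def2-SVP, 12.1 kcal/mol at B3LYP/6-31G(d), 12.9 kcal/mol at B3LYP-D3(BJ)/def2-TZVP, 14.8 kcal/mol at ωB97X-D/def2-SVP and 14.0 kcal/mol at ωB97M-V/def2-TZVP. Taking the shifts one at a time, set against B3LYP-D3(BJ)/def2-SVP, B3LYP/6-31G(d)//B3LYP-D3(BJ)/def2-SVP moves the barrier, counted from the complex of the two partners, by 0.6 kcal/mol, which counts as about the same, both in electronic energy in the gas phase. With the triple-zeta basis, set against B3LYP-D3(BJ)/def2-SVP, B3LYP-D3(BJ)/def2-TZVP//B3LYP-D3(BJ)/def2-SVP moves the barrier, counted from the complex of the two partners, by 0.2 kcal/mol, which counts as about the same, both in electronic energy in the gas phase. For the remaining small-basis entry, set against B3LYP-D3(BJ)/def2-SVP, ωB97X-D/def2-SVP//B3LYP-D3(BJ)/def2-SVP raises the barrier, counted from the complex of the two partners, by 2.1 kcal/mol, both in electronic energy in the gas phase.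

The medium comes at the end. For acetonitrile, going from the gas phase to a conductor-like polarizable continuum model of acetonitrile at B3LYP-D3(BJ)/def2-SVP, in electronic energy, moves the barrier, counted from the complex of the two partners, by 0.4 kcal/mol, which counts as about the same, and going from the gas phase to the SMD (solvation model based on density) continuum model of acetonitrile at B3LYP-D3(BJ)/def2-SVP, in electronic energy, moves the barrier, counted from the complex of the two partners, by 0.8 kcal/mol, which counts as about the same. For toluene, going from the gas phase to a conductor-like polarizable continuum model of toluene at B3LYP-D3(BJ)/def2-SVP, in electronic energy, moves the barrier, counted from the complex of the two partners, by 0.2 kcal/mol, which counts as about the same, and going from the gas phase to the SMD (solvation model based on density) continuum model of toluene at B3LYP-D3(BJ)/def2-SVP, in electronic energy, moves the barrier, counted from the complex of the two partners, by 0.4 kcal/mol, which counts as about the same.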